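`Cl[C:9]([CH:3]=[C:7]=[O:8])=[O:6].COC(=O)c1ccc([C:5](C)=[O:2])cc1`

On C9 of `Cl[C:9]([CH:3]=[C:7]=[O:8])=[O:6]` sit a chlorine and the doubly bonded oxygen O6. Next to C9 stands C3, which carries one hydrogen and a double bond to C7, and C7 in turn carries a double bond to O8: a ketene unit joined to an acid chloride carbonyl. On C5 of `COC(=O)c1ccc([C:5](C)=[O:2])cc1` sit the doubly bonded oxygen O2, a methyl group and a benzene ring, and that ring bears a methyl ester group para to C5. The reaction as drawn is `Cl[C:9]([CH:3]=[C:7]=[O:8])=[O:6].COC(=O)c1ccc([C:5](C)=[O:2])cc1>>COC(=O)c1ccc([C@@:5]2(C)[O:6][C:9](Cl)=[CH:3][C:7](=[O:8])[O:2]2)cc1`.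

As drawn, from left to right, this step is a [4+2] cycloaddition of an alpha-oxoketene with a carbonyl compound to a 1,3-dioxin-4-one.

Which atoms of the two molecules meet? The oxygen O6 of the acid chloride end meets the ketone carbon C5, and the ketone oxygen O2 meets the ketene carbon C7. Two bonds form in this step, O6-C5 and C7-O2. They tie the two ends of the chain O6, C9, C3, C7 to the two atoms of the ketone's carbonyl group.

What becomes of the double bonds at these atoms? In the ketone, C5-O2 drops to a single bond. In the other molecule, O6-C9 drops to a single bond and C3-C7 drops to a single bond. The bond between them in the chain, C9-C3, drawn single in the reactant, rises to a double bond.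

What is new in the product? A six-membered ring of C5, O6, C9, C3, C7 and O2 now stands in `COC(=O)c1ccc([C@:5]2(C)[O:2][C:7](=[O:8])[CH:3]=[C:9](Cl)[O:6]2)cc1`. C5 bears the methyl group, the benzene ring and both ring oxygens, and as drawn it is a stereocentre. C9 bears the chlorine, C3 its one hydrogen, and C7 the exocyclic oxygen O8 of a ring ester.

On geometries from B3LYP-D3(BJ)/def2-SVP throughout: electronic energies in the gas phase, with barriers from the complex of the two partners. Counted from the separated molecules this step's barrier at B3LYP-D3(BJ)/def2-SVP is negative, -0.5 kcal/mol: the two first bind to a complex 8.7 kcal/mol below them, and the saddle point still lies below where they started; so the barriers here count from that complex. The depth of the complex is no sharp number here: in a double-zeta basis close partners borrow each other's basis functions, and that lowers both the complex and the transition state by a few kcal/mol against the separated molecules.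

The barrier of this step: 8.2 kcal/mol at B3LYP-D3(BJ)/def2-SVP; 9.8 kcal/mol at B3LYP-D3(BJ)/def2-TZVP; the move, +1.6 kcal/mol. That move has a median of +1.7 kcal/mol in its class (248 steps computed alike) and runs from +0.8 kcal/mol to +2.4 kcal/mol in eight of ten: this step lies inside that span. Add the class's median to a barrier at B3LYP-D3(BJ)/def2-SVP: in eight of ten or more of these steps the sum lay within 0.9 kcal/mol of the barrier at B3LYP-D3(BJ)/def2-TZVP; on a next step of the class allow for as much. This step's own sum, 9.9 kcal/mol, misses its barrier at B3LYP-D3(BJ)/def2-TZVP by 0.1 kcal/mol: within the allowance; with nothing added the two barriers lie 1.6 kcal/mol apart; this step is itself among the 248 steps counted.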